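`N#C[C:6]1(C#N)[CH2:4][N:9]1c1ccc(-c2ncco2)cc1`

Student: How high is the barrier for opening this aziridine, and how far does the number differ from one level of theory to another?

Tutor: Let us start with the groups on the reacting atoms. C6 carries two cyano groups and C4 is a methylene carbon. N9 carries a phenyl ring, and at the para position of that phenyl ring sits a five-membered ring holding nitrogen and oxygen. The left side of the drawing has a three-membered ring with one nitrogen and two carbons. Here is the whole step: `N#C[C:6]1(C#N)[CH2:4][N:9]1c1ccc(-c2ncco2)cc1>>N#C[C-:6](C#N)[N+:9](c1ccc(-c2ncco2)cc1)=[CH2:4]`. C6-C4 breaks, and N9-C4 rises to a double bond. On the right side, C6 bears a formal negative charge and N9 a formal positive charge, and the cyano groups and the phenyl ring stay where they were.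

The step drawn here, read from left to right, is a ring opening of an aziridine to an azomethine ylide.

The saddle point and the minima on both sides were optimised at B3LYP-D3(BJ)/def2-SVP, and every other level in this answer is a single point on those geometries. That leaves three questions. How high is the saddle point above the reactant? What separates the two sides of the step? And what do the other levels give for the same structures?

The level is B3LYP-D3(BJ)/def2-SVP in the gas phase and the energies are given in electronic energy, unless something else is named; a barrier is counted from the reactant at its lowest located minimum. For the climb to the saddle point, the calculation gives a barrier in electronic energy above the reactant at its lowest located minimum at B3LYP-D3(BJ)/def2-SVP in the gas phase that comes to 24.3 kcal/mol. Between the two sides it finds a reaction energy in electronic energy between the separate, relaxed molecules of the two sides at B3LYP-D3(BJ)/def2-SVP in the gas phase that comes to -1.0 kcal/mol.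

What does the dispersion term contribute? At B3LYP-D3(BJ)/def2-SVP, in electronic energy, the D3(BJ) dispersion term moves the barrier, counted from the reactant at its lowest located minimum, by 0.4 kcal/mol, which counts as about the same. Taking that term out leaves a barrier in electronic energy above the reactant at its lowest located minimum at B3LYP/def2-SVP//B3LYP-D3(BJ)/def2-SVP in the gas phase that comes to 23.9 kcal/mol. Beside it stands a reaction energy in electronic energy between the separate, relaxed molecules of the two sides at B3LYP/def2-SVP//B3LYP-D3(BJ)/def2-SVP in the gas phase that comes to -0.1 kcal/mol.

Now the remaining levels, one after another, each with its barrier, its reaction energy and its shift. Next comes a barrier in electronic energy above the reactant at its lowest located minimum at PBE0-D3(BJ)/def2-TZVP//B3LYP-D3(BJ)/def2-SVP in the gas phase that comes to 28.7 kcal/mol. With it goes a reaction energy in electronic energy between the separate, relaxed molecules of the two sides at PBE0-D3(BJ)/def2-TZVP//B3LYP-D3(BJ)/def2-SVP in the gas phase that comes to 3.5 kcal/mol. In electronic energy in the gas phase, the change from B3LYP-D3(BJ)/def2-SVP to PBE0-D3(BJ)/def2-TZVP//B3LYP-D3(BJ)/def2-SVP raises the barrier, counted from the reactant at its lowest located minimum, by 4.4 kcal/mol.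

The following single point yields a barrier in electronic energy above the reactant at its lowest located minimum at M06-2X/6-31G(d)//B3LYP-D3(BJ)/def2-SVP in the gas phase that comes to 33.1 kcal/mol. For the two sides of the step, we have a reaction energy in electronic energy between the separate, relaxed molecules of the two sides at M06-2X/6-31G(d)//B3LYP-D3(BJ)/def2-SVP in the gas phase that comes to 8.3 kcal/mol. In electronic energy in the gas phase, the change from B3LYP-D3(BJ)/def2-SVP to M06-2X/6-31G(d)//B3LYP-D3(BJ)/def2-SVP raises the barrier, counted from the reactant at its lowest located minimum, by 8.9 kcal/mol.

The last single point yields a barrier in electronic energy above the reactant at its lowest located minimum at ωB97X-D/6-311+G(d,p)//B3LYP-D3(BJ)/def2-SVP in the gas phase that comes to 30.7 kcal/mol. Its counterpart for the two sides is a reaction energy in electronic energy between the separate, relaxed molecules of the two sides at ωB97X-D/6-311+G(d,p)//B3LYP-D3(BJ)/def2-SVP in the gas phase that comes to 5.7 kcal/mol. In electronic energy in the gas phase, the change from B3LYP-D3(BJ)/def2-SVP to ωB97X-D/6-311+G(d,p)//B3LYP-D3(BJ)/def2-SVP raises the barrier, counted from the reactant at its lowest located minimum, by 6.4 kcal/mol.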